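`COC(=O)[C:5]1([C:7](=[O:9])[N-:2][N+:3](C)(C)C)CC1`

A: How high is the barrier of this step, and how far does that number differ from one level of theory to another?

B: Let us begin with what the drawing shows. C5 belongs to a three-membered ring and also carries the methyl ester group. Its other neighbour is C7, an acyl carbon with the carbonyl oxygen O9. C7 is bonded to N2, which bears a formal negative charge. Next to N2 stands N3, which bears a formal positive charge and three methyl groups. Here is the reaction as drawn: `COC(=O)[C:5]1([C:7](=[O:9])[N-:2][N+:3](C)(C)C)CC1>>COC(=O)[C:5]1([N:2]=[C:7]=[O:9])CC1.C[N:3](C)C`

As drawn, from left to right, this step is a Curtius-type rearrangement of an N-acyl aminimide, the carbon group passing from the acyl carbon to nitrogen as the tertiary amine leaves.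

Compare the two sides atom by atom. C5-N2 forms, C5-C7 breaks and N2-N3 breaks. C7-N2 rises to a double bond. N3 departs in `CN(C)C`, and the rest of the molecule remains as `COC(=O)C1(N=C=O)CC1`.

The saddle point and the minima on both sides were optimised at B3LYP-D3(BJ)/def2-SVP, and every other level is a single point on those structures. That leaves three questions for us. How high is the barrier at the level of the geometry? What does each of the other levels give for this same saddle point? How large is each shift against the geometry's own level?

Energies are given in electronic energy at B3LYP-D3(BJ)/def2-SVP in the gas phase and a barrier is counted from the reactant at its lowest located minimum, unless something else is named. Passing the saddle point costs a 34.1 kcal/mol barrier above the reactant at its lowest located minimum, in electronic energy at B3LYP-D3(BJ)/def2-SVP in the gas phase.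

Now the single points. The first brings a 31.0 kcal/mol barrier above the reactant at its lowest located minimum, in electronic energy at B3LYP/6-31G(d)//B3LYP-D3(BJ)/def2-SVP in the gas phase. The second brings a 32.6 kcal/mol barrier above the reactant at its lowest located minimum, in electronic energy at B3LYP-D3(BJ)/6-31G(d)//B3LYP-D3(BJ)/def2-SVP in the gas phase. A third has a 31.8 kcal/mol barrier above the reactant at its lowest located minimum, in electronic energy at B3LYP-D3(BJ)/def2-TZVP//B3LYP-D3(BJ)/def2-SVP in the gas phase. Two further levels remain, each with a functional of its own. One of them gives a 39.2 kcal/mol barrier above the reactant at its lowest located minimum, in electronic energy at M06-2X/6-31G(d)//B3LYP-D3(BJ)/def2-SVP in the gas phase. The other gives a 35.9 kcal/mol barrier above the reactant at its lowest located minimum, in electronic energy at PBE0-D3(BJ)/def2-TZVP//B3LYP-D3(BJ)/def2-SVP in the gas phase.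

The two ends of the step have an energy gap of their own, so let us take the same levels again. The geometry's own level has a reaction energy of -18.4 kcal/mol between the separate, relaxed molecules of the two sides, in electronic energy at B3LYP-D3(BJ)/def2-SVP in the gas phase. The single points then bring a reaction energy of -23.4 kcal/mol between the separate, relaxed molecules of the two sides, in electronic energy at B3LYP/6-31G(d)//B3LYP-D3(BJ)/def2-SVP in the gas phase. Next comes a reaction energy of -15.5 kcal/mol between the separate, relaxed molecules of the two sides, in electronic energy at B3LYP-D3(BJ)/6-31G(d)//B3LYP-D3(BJ)/def2-SVP in the gas phase. The third entry is a reaction energy of -19.8 kcal/mol between the separate, relaxed molecules of the two sides, in electronic energy at B3LYP-D3(BJ)/def2-TZVP//B3LYP-D3(BJ)/def2-SVP in the gas phase. The fourth is a reaction energy of -13.5 kcal/mol between the separate, relaxed molecules of the two sides, in electronic energy at M06-2X/6-31G(d)//B3LYP-D3(BJ)/def2-SVP in the gas phase. The fifth is a reaction energy of -16.4 kcal/mol between the separate, relaxed molecules of the two sides, in electronic energy at PBE0-D3(BJ)/def2-TZVP//B3LYP-D3(BJ)/def2-SVP in the gas phase.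

That brings us to the shifts of the barrier, taken in the same order. Going from B3LYP-D3(BJ)/def2-SVP to B3LYP/6-31G(d)//B3LYP-D3(BJ)/def2-SVP, in electronic energy in the gas phase, lowers the barrier, counted from the reactant at its lowest located minimum, by 3.1 kcal/mol. Next, going from B3LYP-D3(BJ)/def2-SVP to B3LYP-D3(BJ)/6-31G(d)//B3LYP-D3(BJ)/def2-SVP, in electronic energy in the gas phase, lowers the barrier, counted from the reactant at its lowest located minimum, by 1.5 kcal/mol. Then, going from B3LYP-D3(BJ)/def2-SVP to B3LYP-D3(BJ)/def2-TZVP//B3LYP-D3(BJ)/def2-SVP, in electronic energy in the gas phase, lowers the barrier, counted from the reactant at its lowest located minimum, by 2.3 kcal/mol. For the two remaining levels, going from B3LYP-D3(BJ)/def2-SVP to M06-2X/6-31G(d)//B3LYP-D3(BJ)/def2-SVP, in electronic energy in the gas phase, raises the barrier, counted from the reactant at its lowest located minimum, by 5.1 kcal/mol. Finally, going from B3LYP-D3(BJ)/def2-SVP to PBE0-D3(BJ)/def2-TZVP//B3LYP-D3(BJ)/def2-SVP, in electronic energy in the gas phase, raises the barrier, counted from the reactant at its lowest located minimum, by 1.8 kcal/mol.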